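Which bonds have to be made and broken between the labelled atoms in `CO[C:6](=[O:9])[N-:4][N+:3]#[C:8]c1ccccc1Cl>>CO[c:6]1[o:9][c:8](-c2ccccc2Cl)[n:3][n:4]1`?

The step drawn here, read from left to right, is a ring closure of an N-acyl nitrile imine to a 1,3,4-oxadiazole. The ring closes through the carbonyl oxygen of the alkoxycarbonyl group on nitrogen, not through that group's alkoxy oxygen.

The one new bond on the product side is C8-O9, and the drawing shows no bond gone from the reactant. The reactant `CO[C:6](=[O:9])[N-:4][N+:3]#[C:8]c1ccccc1Cl` is an open chain. Its C6 carries a methoxy group, is doubly bonded to O9 and is joined to N4. N4 bears the formal negative charge and is bonded to N3. N3 bears the formal positive charge and is triply bonded to C8. C8 carries a phenyl ring with a chlorine on the ring carbon next to the point of attachment. O9 and C8 are the two ends of a chain of five atoms, which runs through C6, N4 and N3. The product `CO[c:6]1[n:4][n:3][c:8](-c2ccccc2Cl)[o:9]1` is a neutral five-membered ring made of those five atoms, with O9 bonded to both C6 and C8. The formal charges on N3 and N4 are gone from it. Written with localised bonds, the ring has C6-O9 dropping to a single bond and N4-C6 rising to a double bond, while C8-N3 is triple on the left and double on the right.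

Both levels are run on one set of geometries, from B3LYP-D3(BJ)/def2-SVP; each reaction energy is taken between the reactant and the product, each at its lowest located minimum; the energies are electronic, in the gas phase. From B3LYP-D3(BJ)/def2-SVP to ωB97M-V/def2-TZVP this step's reaction energy goes from -20.8 kcal/mol to -30.6 kcal/mol: a shift of -9.8 kcal/mol. In this class, with 134 steps counted, the shift has a median of -8.9 kcal/mol, eight of ten from -9.7 kcal/mol to -8.1 kcal/mol; this step is among those counted and lies under that span. With a further step of this class in hand, the reaction energy at ωB97M-V/def2-TZVP is estimated as the one at B3LYP-D3(BJ)/def2-SVP less 8.9 kcal/mol, give or take 0.8 kcal/mol, that span's farthest reach from its median; the margin tells how well the one level can stand in for the other in this class, not how accurate either is. Applied to this step, the rule turns -20.8 kcal/mol into -29.7 kcal/mol (less 8.9 kcal/mol); the value computed at ωB97M-V/def2-TZVP is -30.6 kcal/mol; 0.9 kcal/mol apart, outside the margin.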